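`C1(C(C(=C(C(=O)C=1O)c1ccc(O)cc1)O)=O)c1c[c:1]c(OC[CH:8]=[CH2:7])c(c1)O`

How close do C8 and C1 stand at the transition state of this radical step, and how high is its barrier?

The reaction is `C1(C(C(=C(C(=O)C=1O)c1ccc(O)cc1)O)=O)c1c[c:1]c(OC[CH:8]=[CH2:7])c(c1)O>>c1c(c[c:1]2[C@H:8]([CH2:7])COc2c1O)C1C(=O)C(=C(C(C=1O)=O)c1ccc(O)cc1)O`. What happens here is a closure of a five-membered ring by an aryl radical at an allyl group.

In the reactant, C1 is the radical carbon of a benzene ring. One ring neighbour of C1 carries a hydrogen. The other carries the ether oxygen of the allyl group, and the next ring carbon along bears a hydroxyl group. The ether oxygen is joined to a methylene carbon, that carbon is joined to C8, and C8 is double-bonded to the terminal C7. The benzene ring also carries a six-membered dione ring, which bears two hydroxyl groups and a hydroxyphenyl group.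

One bond forms as drawn, C8-C1, and none breaks. C7-C8 becomes a single bond, and in the product C7 is a methylene radical carbon. The new ring in the product has five atoms, among them the ether oxygen and its methylene carbon.

What do the two bonds look like at the saddle point? The new bond shows a C8-C1 distance of 2.32 Å in the transition state, against a C8-C1 distance of 1.52 Å at the product end of the path. For the allyl double bond, the computation returns C7-C8 of length 1.32 Å in the path's first minimum, a C7-C8 distance of 1.34 Å at the saddle and a C7-C8 distance of 1.48 Å at the path's product end.

What is the barrier, and where does the step finish? For the energies, gas-phase free energy (1 atm, 298 K, low modes treated after Grimme) is meant, counted from the starting minimum. Both geometries and energies rest on a neural network potential named OrbMol v2. The computation finds a barrier of 3.5 kcal/mol. The step comes out with a -32.3 kcal/mol reaction energy from one end of the path to the other. The path was followed from a single initial conformer. The potential was fitted to ωB97M-V with def2-TZVPD.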